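Let us start at the board with what is drawn. In `COC(=O)[N-:9][N+:7](C)=[CH2:6]` the methylene carbon C6 is doubly bonded to N7, which bears a methyl group and a formal positive charge. Next to N7 sits N9, formally negative, and N9 carries the methyl carbamate carbonyl. In `C[Se][CH:2]=[CH2:3]` the alkene carbon C2 holds the methylselanyl group, while C3 is a plain methylene end. The product `COC(=O)[N:9]1[N:7](C)[CH2:6][CH2:3][C@H:2]1[Se]C` is a five-membered ring. To get there, C6-C3 forms and N9-C2 forms, C6-N7 drops to a single bond, and C3-C2 drops to a single bond. The saddle point we have located is the endo one.

How high is the climb to that saddle point, and how does the answer depend on what we choose to call the barrier? We need a convention: the level is ωB97M-V/def2-TZVP//B3LYP-D3(BJ)/def2-SVP in the gas phase and the energies are given in electronic energy, unless something else is named; a barrier is counted from the separated molecules.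

On that footing, the computed result is a barrier of 5.8 kcal/mol in electronic energy above the separated molecules at ωB97M-V/def2-TZVP//B3LYP-D3(BJ)/def2-SVP in the gas phase. Now we walk through the kinds of energy. With the vibrational ground level included we get a barrier of 7.1 kcal/mol in electronic energy with zero-point energy above the separated molecules at ωB97M-V/def2-TZVP//B3LYP-D3(BJ)/def2-SVP in the gas phase. The thermal step then leaves us with a barrier of 6.8 kcal/mol in enthalpy above the separated molecules at ωB97M-V/def2-TZVP//B3LYP-D3(BJ)/def2-SVP in the gas phase. The free energy of activation is the free energy of the saddle point, with its reactive mode left out, counted against the free energy of the starting molecules at a chosen temperature and standard state. For our cycloaddition that quantity appears as a barrier of 19.9 kcal/mol in free energy (harmonic, 1 atm) above the separated molecules at ωB97M-V/def2-TZVP//B3LYP-D3(BJ)/def2-SVP in the gas phase. On the geometry's own level, going from electronic energy to free energy (harmonic, 1 atm) at B3LYP-D3(BJ)/def2-SVP in the gas phase raises the barrier, counted from the separated molecules, by 14.0 kcal/mol. What happens when the soft vibrations are treated differently? We then have a barrier of 20.5 kcal/mol in free energy (low modes after Grimme, 1 atm) above the separated molecules at ωB97M-V/def2-TZVP//B3LYP-D3(BJ)/def2-SVP in the gas phase. And with the other standard state? That entry is a barrier of 18.6 kcal/mol in free energy (low modes after Grimme, 1 M) above the separated molecules at ωB97M-V/def2-TZVP//B3LYP-D3(BJ)/def2-SVP in the gas phase.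

Next we keep the structures and change the method: with the saddle point and the minima on both sides kept as optimised at B3LYP-D3(BJ)/def2-SVP, the barrier in electronic energy above the separated molecules in the gas phase comes to -0.3 kcal/mol at B3LYP-D3(BJ)/def2-SVP, -0.7 kcal/mol at B3LYP-D3(BJ)/6-31G(d), 2.8 kcal/mol at M06-2X/6-31G(d), -1.0 kcal/mol at PBE0-D3(BJ)/def2-SVP and 5.8 kcal/mol at ωB97M-V/def2-TZVP. Against the geometry's own level, going from B3LYP-D3(BJ)/def2-SVP to M06-2X/6-31G(d)//B3LYP-D3(BJ)/def2-SVP, in electronic energy in the gas phase, raises the barrier, counted from the separated molecules, by 3.1 kcal/mol. For the other basis, going from B3LYP-D3(BJ)/def2-SVP to B3LYP-D3(BJ)/6-31G(d)//B3LYP-D3(BJ)/def2-SVP, in electronic energy in the gas phase, moves the barrier, counted from the separated molecules, by 0.3 kcal/mol, which counts as about the same. For the remaining functional, going from B3LYP-D3(BJ)/def2-SVP to PBE0-D3(BJ)/def2-SVP//B3LYP-D3(BJ)/def2-SVP, in electronic energy in the gas phase, moves the barrier, counted from the separated molecules, by 0.6 kcal/mol, which counts as about the same.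

Last, we put a continuum around the same saddle point. For the acetonitrile models, going from the gas phase to a conductor-like polarizable continuum model of acetonitrile at B3LYP-D3(BJ)/def2-SVP, in electronic energy, raises the barrier, counted from the separated molecules, by 3.8 kcal/mol, and going from the gas phase to the SMD (solvation model based on density) continuum model of acetonitrile at B3LYP-D3(BJ)/def2-SVP, in electronic energy, raises the barrier, counted from the separated molecules, by 2.8 kcal/mol. For the toluene models, going from the gas phase to a conductor-like polarizable continuum model of toluene at B3LYP-D3(BJ)/def2-SVP, in electronic energy, raises the barrier, counted from the separated molecules, by 2.1 kcal/mol, and going from the gas phase to the SMD (solvation model based on density) continuum model of toluene at B3LYP-D3(BJ)/def2-SVP, in electronic energy, moves the barrier, counted from the separated molecules, by 0.9 kcal/mol, which counts as about the same.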